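`[H]/N=[C:5](/C)[NH2:2].N/[N:8]=[CH:9]\N`

The ring of four atoms in which the bonds change at the saddle point is made up of C5, N2, N8 and C9, and it belongs to this reaction: `[H]/N=[C:5](/C)[NH2:2].N/[N:8]=[CH:9]\N>>[H]/N=[C:5](/C)[C@@H:9](N)[N:8](N)[NH2:2]`. The bonds that change in this step: a carbon-carbon bond forms, a nitrogen-nitrogen bond forms, a carbon-nitrogen bond breaks and a carbon-nitrogen double bond becomes a single bond; the members of its class, steps that start from two molecules, drawn from a public data set and recomputed here, share this pattern. For the class it counts which bonds change and which of them share an atom, nothing else in the molecules; no member has more than 10 non-hydrogen atoms.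

The four reacting atoms come two from each molecule: C5 and N2 from one, C9 and N8 from the other. The molecule `[H]/N=[C:5](/C)[NH2:2]` is an amidine. Its central carbon, C5, carries a methyl group, an imino group with its hydrogen, and N2, the nitrogen of an amino group with two hydrogens. The other molecule, `N/[CH:9]=[N:8]\N`, has a double bond between C9 and N8. C9 bears one hydrogen and an amino group, and N8 bears an amino group of its own. N2 is the atom that changes its bonding partner: C5-N2 breaks and N2-N8 forms. C5 gains its new neighbour as C5-C9 forms, and C9-N8 drops to a single bond. The product `[H]/N=[C:5](/C)[C@@H:9](N)[N:8](N)[NH2:2]` is one open chain. C5 now bears C9 where it bore N2. C9 is a saturated carbon with a hydrogen, an amino group, C5 and N8 on it, and it is drawn with a defined configuration. N8 is a saturated nitrogen bearing C9 and two amino groups, one of them built on N2.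

Both barriers count from the separated molecules, at B3LYP-D3(BJ)/def2-SVP in the gas phase, with geometries and harmonic frequencies of that level; in this class two molecules meet at the saddle point. No vibration is ever at rest; what all of them keep at absolute zero is the zero-point energy, and its change enters the barrier. +0.3 kcal/mol: that is the correction of this step, whose barrier is 71.6 kcal/mol in electronic energy and 71.9 kcal/mol with zero-point energy. 44 of this class's steps give a median correction of +0.7 kcal/mol; their middle four fifths span 0.0 kcal/mol to +1.3 kcal/mol; the step told here lies inside that range. An estimate for a further step of the class: its electronic barrier and 0.7 kcal/mol on top, give or take 0.7 kcal/mol; at least four counted steps in five bear that out. On this step the rule predicts 72.3 kcal/mol, the calculation finds 71.9 kcal/mol, 0.4 kcal/mol away, inside the margin.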